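`C[C:3]1(C)[CH:2]=[CH:4][CH:9]=[C:7](c2ccc([N+](=O)[O-])cc2)[S:5]1`

S5-C3 is the bond that has to break in `C[C:3]1(C)[CH:2]=[CH:4][CH:9]=[C:7](c2ccc([N+](=O)[O-])cc2)[S:5]1>>C[C:3](C)=[CH:2]/[CH:4]=[CH:9]\[C:7](c1ccc([N+](=O)[O-])cc1)=[S:5]`. The step drawn here, read from left to right, is a six-electron ring opening of a 2H-thiopyran, in which the bond from sulfur to the saturated ring carbon breaks, to an open-chain thiocarbonyl compound with a cis middle double bond. No pair of atoms that is unbonded on the left is bonded on the right. The left-hand molecule is a six-membered ring of five carbons and one sulfur. S5 has two ring partners, C3 and C7, each joined to it by a single bond. C3 carries two methyl groups besides its ring bonds to S5 and C2. C7 carries a phenyl ring with a nitro group in the para position. C2, C4 and C9 each carry one hydrogen. The ring is drawn with two double bonds, C2-C4 and C9-C7, linked through the single bond C4-C9. The right-hand molecule is an open chain, and its atoms run in the order C3, C2, C4, C9, C7, S5. Here S5 has one neighbour, C7, and stands at the end of the chain. C3 has three carbon neighbours: its two methyl groups and C2. S5-C7 rises to a double bond. C3-C2 rises to a double bond. C4-C9 rises to a double bond. C2-C4 drops to a single bond. C9-C7 drops to a single bond. Along the chain, the three double bonds alternate with two single bonds. Both levels are run on one set of geometries, from B3LYP-D3(BJ)/def2-SVP; reaction energies are differences between the reactant and the product, each at its lowest located minimum; electronic energies in the gas phase are used throughout. The reaction energy of this step is 18.0 kcal/mol at M06-2X/def2-TZVP, 19.2 kcal/mol at ωB97M-V/def2-TZVP; that is a shift of +1.2 kcal/mol. Over 290 counted steps of this class, the shift has its median at +1.4 kcal/mol; +0.8 kcal/mol to +1.7 kcal/mol holds eight of ten; this step is among those counted and lies inside that span. Given a further step of the class, add 1.4 kcal/mol to its reaction energy at M06-2X/def2-TZVP to estimate the one at ωB97M-V/def2-TZVP; the margin is 0.6 kcal/mol, as far as that span reaches from the median; the margin tells how well the one level can stand in for the other in this class, not how accurate either is. For this step the rule yields 18.0 kcal/mol plus 1.4 kcal/mol, that is 19.4 kcal/mol, where ωB97M-V/def2-TZVP gives 19.2 kcal/mol; the difference, 0.2 kcal/mol, is inside the margin.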